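`O=C(CCC[C:3](c1cccc([N+](=O)[O-])c1)=[O:2])NC1CCCC1.[IrH+:1]<-1<-2<-3<-4<-5(<-[cH]6[cH]2[cH]3[cH-]5[cH]46)[O:7]CC[NH:5]1C`

The cyclopentyl amide, the chain of three methylene groups and the meta-nitrophenyl ring keep all their bonds on both sides of the step. Ir1 likewise keeps its ring ligand of five carbons, along with the chelate that joins O7 to N5 through a chain of two carbons, and the methyl group on N5 stays in place throughout. The step runs as follows: `O=C(CCC[C:3](c1cccc([N+](=O)[O-])c1)=[O:2])NC1CCCC1.[IrH+:1]<-1<-2<-3<-4<-5(<-[cH]6[cH]2[cH]3[cH-]5[cH]46)[O:7]CC[NH:5]1C>>O=C(CCC[C@@H:3](c1cccc([N+](=O)[O-])c1)[OH:2])NC1CCCC1.[Ir+:1]<-1<-2<-3<-45([O:7]CC[N:5]5C)<-[cH]5[cH]4[cH]3[cH-]1[cH]52`. The step is the reduction of a carbonyl group by an iridium hydride and the amine bound beside it. Arrows in the drawing mark atoms through which ligands lend electrons to the metal, and neighbouring carbons with arrows are held side-on as one unit. The source of structures and energies is OrbMol v2, which is a neural network potential. The ligands of Ir1 at the start include cyclopentadienyl and an amino alkoxide. Beside these, Ir1 carries the hydride H1, while N5 sits directly on the metal and carries the proton H5. The substrate offers a ketone, in which C3 is joined to O2, to the nitrophenyl ring and to the methylene chain. The whole is neutral, as the charges drawn on the metal and on its ring cancel. In the drawing C3-H1 and O2-H5 form while Ir1-H1 and N5-H5 break. The ketone thereby becomes a secondary alcohol, and the amine ligand becomes an amide ligand. The drawing of the end gives C3 a defined configuration, with the nitrophenyl ring, the chain, O2 and H1 as its substituents.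

The drawing leaves several matters open. Do the partners part once the step is over? At the start and at the end the two molecules make up a single complex. On which side of the carbonyl group does the metal complex approach? The aromatic ring on C3 faces the ring ligand of Ir1, and the opposite arrangement was not computed. Do H1 and H5 travel in step, or does one go ahead of the other? The hydride still bridges metal and carbon at the saddle point, nearer to carbon, while the proton is on the move. How does the moving proton lie between N5 and O2? The angle N5-H5-O2 measures 170° at the saddle.

The lengths follow, beginning with the hydride. Ir1-H1 is 1.59 Å at the start and 1.97 Å at the saddle point; at the saddle point C3-H1 is 1.22 Å, at the end 1.10 Å. The proton comes next. At the start N5-H5 is 1.02 Å, at the transition state 1.17 Å; O2-H5 is 0.98 Å at the end. The saddle-point length of O2-H5 is left out, as the method fixes it less well. At the start O2-C3 is 1.21 Å, at the saddle point 1.33 Å, at the end 1.41 Å. The chelate supplies the remaining pair of bonds to the metal. Ir1-N5 measures 2.08 Å at the transition state, against 2.14 Å at the start and 1.94 Å at the end; at the saddle point Ir1-O7 stands at 1.99 Å; it is 2.05 Å at the start and 1.96 Å at the end.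

The energies come last. OrbMol v2 imitates ωB97M-V/def2-TZVPD, and a small network trained at this level on like steps corrected its electronic energies. Zero-point energy is left out of the electronic energies, and a hydrogen moves in this step. Barriers are counted from the starting form, in gas-phase electronic energy. The path passes through a saddle point 23.6 kcal/mol above the start. The start is one located arrangement of the partners, in one conformer, which need not be the lowest. The end lies 6.2 kcal/mol above the start. That leaves a return barrier of 17.4 kcal/mol. Only this step of the cycle was computed.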